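`C[S@:8](=[O:6])[C:2](C)(C)[CH2:1]CCC#N>>C[S:8][OH:6].C[C:2](C)=[CH:1]CCC#N`

`C[S@:8](=[O:6])[C:2](C)(C)[CH2:1]Cc1ccco1>>C[S:8][OH:6].C[C:2](C)=[CH:1]Cc1ccco1`

As drawn, from left to right, either reaction is a sulfoxide syn elimination.

One swap separates the two structures: the cyanomethyl member carries a cyanomethyl group where the 2-furyl member carries a 2-furyl group, and everything else is identical. That group hangs on the methylene carbon bonded to C1. It stands one carbon removed from C1: not on a reacting atom, but on a neighbour of one.

Each starting molecule is a sulfoxide. S8 carries a methyl group, O6 and the carbon C2, and C2 has two methyl groups of its own. C2 is bonded to C1, a methylene carbon, and H1 is one of the two hydrogens on C1. Past C1, the cyanomethyl member's chain runs through two methylene carbons to the cyano group. The 2-furyl member's chain runs through one methylene carbon to a furan ring, joined at the ring carbon next to the ring oxygen.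

The bond changes are the same in both: O6 takes H1 from C1, so H1-O6 forms, H1-C1 breaks and C2-S8 breaks. C1-C2 rises to a double bond, and S8-O6 drops to a single bond.

Both reactions give the same small sulfur product, with S8 bonded to the methyl group and to O6, and the former H1 on O6. The other product is an alkene, with two methyl groups on C2 and the intact chain on C1.

At 1.0 kcal/mol or less a gap counts as too close to call; for either member a barrier is the height above the reactant at its lowest located minimum; the geometries come from B3LYP-D3(BJ)/def2-SVP for both levels; the kind of energy and the medium stay the same throughout: electronic energy, in the gas phase.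

At M06-2X/def2-TZVP the calculation gives 33.8 kcal/mol for the cyanomethyl member and 32.6 kcal/mol for the 2-furyl member; the 2-furyl member's is the lower by 1.2 kcal/mol.

At ωB97M-V/def2-TZVP the barrier is 34.8 kcal/mol for the cyanomethyl member and 33.9 kcal/mol for the 2-furyl member; the gap, 0.9 kcal/mol, is too close to call.

The barriers move by +1.0 kcal/mol for the cyanomethyl member and by +1.3 kcal/mol for the 2-furyl member between M06-2X/def2-TZVP and ωB97M-V/def2-TZVP; with its sign, as the 2-furyl member's barrier less the cyanomethyl member's, the gap reads -1.2 kcal/mol and then -0.9 kcal/mol: a move of 0.3 kcal/mol.

Over 71 counted pairs, made of 85 reactions of this class, the sizes of the moves have these medians: 1.5 kcal/mol for a barrier, 0.2 kcal/mol for a gap; for eight of ten gaps the move is 0.4 kcal/mol or less; of the 45 pairs whose gap is called at M06-2X/def2-TZVP, the order at ωB97M-V/def2-TZVP is the same in 43, the reverse in none and too close to call in 2; this pair is among those counted.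

Turning to a further pair of the class, what the gap is at M06-2X/def2-TZVP serves as the estimate at ωB97M-V/def2-TZVP, and eight of ten stay within 0.4 kcal/mol of that; the barriers themselves move at least twice as far: 1.5 kcal/mol in the median against 0.2 kcal/mol; these numbers leave aside how near either level comes to the truth.

With 0.3 kcal/mol, the move of this pair's gap lies within the allowance of 0.4 kcal/mol; the pair's order, called at M06-2X/def2-TZVP, comes too close to call at ωB97M-V/def2-TZVP.

How often such an estimate holds was counted on some computed cases of the class; for further cases it may hold less often.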